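`COc1ccc([C:6]#[N+:7][CH2-:2])cc1.FC(F)C[C:3]#[CH:4]>>COc1ccc([C:6]2=[N:7][CH2:2][CH:4]=[C:3]2CC(F)F)cc1`

`[CH:6]#[N+:7][CH2-:2].FC(F)C[C:3]#[CH:4]>>FC(F)C[C:3]1=[CH:4][CH2:2][N:7]=[CH:6]1`

Taken from left to right as drawn, the one reaction is a 1,3-dipolar cycloaddition of a nitrile ylide to an alkyne and so is the other.

Same in both members: the alkyne on the left-hand side, with C3 triple-bonded to the terminal C4 and a difluoroethyl group on C3. The other left-hand molecule is the nitrile ylide: C6 triple-bonded to N7, and N7 bonded to the methylene end C2. Its formal charges are plus on N7 and minus on C2.

The right-hand side of each reaction is one neutral molecule with a five-membered ring. Its ring atoms, in order, are C6, N7, C2, C4 and C3.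

Two bonds form, the same two in both members: C6-C3 and C2-C4. No link between two atoms is gone entirely. C3-C4 is a triple bond on the left and a double bond on the right. The carbon-nitrogen triple bond of the ylide is a double bond in the ring, and the formal charges are gone.

The one group that is changed sits on C6: a 4-methoxyphenyl ring in the 4-methoxyphenyl member, a hydrogen atom in the hydrogen member. C6 is an atom whose bonds change, so the group sits directly on such an atom on both sides: on the triple-bonded carbon of the ylide on the left, on the ring carbon bearing the new bond to C3 on the right. The methoxy group of the 4-methoxyphenyl member is further off, para to the bond to C6.

A reaction energy is, for both members, the difference between the separate, relaxed molecules of the two sides, left-hand side subtracted from right-hand side; a difference of 1.0 kcal/mol or less is too close to call; above that, the lower reaction energy is the more negative or less positive one; the four reaction energies are computed at B3LYP-D3(BJ)/def2-SVP for the gas phase; the structures of reactants and products were optimised once, at B3LYP-D3(BJ)/def2-SVP, and their harmonic frequencies come from that level too; the conditions behind a free energy are an ideal gas at 1 atm for each molecule, and 298.15 K; both reactions join two molecules into one; the entropy lost with the free motion of two molecules enters only the free energy, with a plus sign.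

The 4-methoxyphenyl member has a reaction energy of -91.8 kcal/mol in electronic energy, the hydrogen member one of -93.4 kcal/mol; the hydrogen member's reaction energy is the lower of the two, by 1.6 kcal/mol.

The reaction energies in free energy are -72.2 kcal/mol (the 4-methoxyphenyl member) and -74.5 kcal/mol (the hydrogen member); the difference comes to 2.3 kcal/mol, and the lower value belongs to the hydrogen member.

On paper, the hydrogen member's reaction forwards and the 4-methoxyphenyl member's backwards add up to an exchange, whose energy is the hydrogen member's reaction energy less the 4-methoxyphenyl member's.

The 4-methoxyphenyl member's reaction energy shifts by +19.6 kcal/mol between electronic energy and free energy; the hydrogen member's shifts by +18.9 kcal/mol; the difference between the two changes by 0.7 kcal/mol, from -1.6 kcal/mol to -2.3 kcal/mol.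

For this class the count runs over 175 pairs, which draw on 187 reactions: this change of the kind of energy shifts a reaction energy by 19.3 kcal/mol and the difference within a pair by 0.4 kcal/mol, median sizes; in eight pairs out of ten the difference changes by at most 0.8 kcal/mol; ranking is possible in electronic energy for 99 pairs: in free energy the ranking comes out the same in 82, opposite in none, too close to call in 17; that count includes this pair.

Given a further pair from this class, the difference in electronic energy is kept as the estimate in free energy, with 0.8 kcal/mol either way covering eight cases out of ten; the ranking is kept in 82 of 99 ranked pairs; for a single reaction energy the median shift is 19.3 kcal/mol, two times the difference's 0.4 kcal/mol or more; agreement between the two settings is counted; the accuracy of the harmonic treatment is a separate matter.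

Held against that rule, this pair's difference changes by 0.7 kcal/mol, within the rule's 0.8 kcal/mol; the hydrogen member stays the lower member, in electronic energy and in free energy.

How often such an estimate holds was counted on some computed cases of the class; for further cases it may hold less often.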